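We write the bonds to be made and broken beside the step on the board, `N#CC[C:4](CC#N)=[S:10].CC(C)[C:6](=[O:7])[O:3][OH:9]>>N#CC[C:4](CC#N)=[S:10]=[O:9].CC(C)[C:6]([OH:7])=[O:3]`: S10-O9 and H9-O7 form, O9-H9 and O9-O3 break. In `CC(C)[C:6](=[O:7])[O:3][OH:9]`, O9 is the outer oxygen of the peroxide link, bonded to O3 and H9. In `N#CC[C:4](CC#N)=[S:10]=[O:9]`, that same O9 sits on S10, and S10 stays joined to C4. H9 ends up on O7. At the acid end, O3-C6 rises to a double bond and C6-O7 drops to a single bond. So C6 keeps both its oxygens in `CC(C)[C:6](=[O:3])[OH:7]`, and the double bond passes from O7 to O3.

The step drawn here, read from left to right, is an oxidation of a thiocarbonyl compound at sulfur to a sulfine (a thiocarbonyl oxide) by a peracid.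

We optimise the saddle point and the minima on both sides once, at B3LYP-D3(BJ)/def2-SVP, in the gas phase, and every other level is a single point on those structures. How high is the saddle point at the geometry's own level, and how far down do the products lie? What does each other level put on those same two quantities?

Unless the sentence names something else, read every energy as electronic energy at B3LYP-D3(BJ)/def2-SVP in the gas phase and every barrier as measured from the separated molecules. The climb to the saddle point comes out as a 9.4 kcal/mol barrier at B3LYP-D3(BJ)/def2-SVP in the gas phase, in electronic energy, above the separated molecules. Beside it we write a -38.4 kcal/mol reaction energy at B3LYP-D3(BJ)/def2-SVP in the gas phase, in electronic energy, between the separate, relaxed molecules of the two sides.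

What do the two quantities become if only the basis set changes? Keeping the functional, the board now carries a 9.6 kcal/mol barrier at B3LYP-D3(BJ)/def2-TZVP//B3LYP-D3(BJ)/def2-SVP in the gas phase, in electronic energy, above the separated molecules. With B3LYP-D3(BJ)/def2-SVP as the reference, B3LYP-D3(BJ)/def2-TZVP//B3LYP-D3(BJ)/def2-SVP moves the barrier, counted from the separated molecules, by no more than 0.2 kcal/mol, in electronic energy in the gas phase: the two values count as about the same. With it comes a -50.7 kcal/mol reaction energy at B3LYP-D3(BJ)/def2-TZVP//B3LYP-D3(BJ)/def2-SVP in the gas phase, in electronic energy, between the separate, relaxed molecules of the two sides.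

And if we keep that basis set and change only the functional? The climb now comes out as a 13.4 kcal/mol barrier at PBE0-D3(BJ)/def2-TZVP//B3LYP-D3(BJ)/def2-SVP in the gas phase, in electronic energy, above the separated molecules. With B3LYP-D3(BJ)/def2-SVP as the reference, PBE0-D3(BJ)/def2-TZVP//B3LYP-D3(BJ)/def2-SVP gives a barrier, counted from the separated molecules, that is 4.0 kcal/mol higher, in electronic energy in the gas phase. Next to that stands a -51.7 kcal/mol reaction energy at PBE0-D3(BJ)/def2-TZVP//B3LYP-D3(BJ)/def2-SVP in the gas phase, in electronic energy, between the separate, relaxed molecules of the two sides.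

Two levels remain, and those two share a basis set. We take them one functional at a time, and the board receives a 23.3 kcal/mol barrier at M06-2X/6-311+G(d,p)//B3LYP-D3(BJ)/def2-SVP in the gas phase, in electronic energy, above the separated molecules. With B3LYP-D3(BJ)/def2-SVP as the reference, M06-2X/6-311+G(d,p)//B3LYP-D3(BJ)/def2-SVP gives a barrier, counted from the separated molecules, that is 13.9 kcal/mol higher, in electronic energy in the gas phase. Its partner on the board is a -38.3 kcal/mol reaction energy at M06-2X/6-311+G(d,p)//B3LYP-D3(BJ)/def2-SVP in the gas phase, in electronic energy, between the separate, relaxed molecules of the two sides.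

The final entry for the climb is a 19.3 kcal/mol barrier at ωB97X-D/6-311+G(d,p)//B3LYP-D3(BJ)/def2-SVP in the gas phase, in electronic energy, above the separated molecules. With B3LYP-D3(BJ)/def2-SVP as the reference, ωB97X-D/6-311+G(d,p)//B3LYP-D3(BJ)/def2-SVP gives a barrier, counted from the separated molecules, that is 9.9 kcal/mol higher, in electronic energy in the gas phase. Beside it goes a -39.8 kcal/mol reaction energy at ωB97X-D/6-311+G(d,p)//B3LYP-D3(BJ)/def2-SVP in the gas phase, in electronic energy, between the separate, relaxed molecules of the two sides. Outside that comparison, ωB97M-V/def2-TZVP, which benchmarks usually find more accurate, gives this step a reaction energy of -49.4 kcal/mol on the same geometries.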